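Let us put the step on the board: `C[C@@H:4](c1ncco1)[OH:8].C/[CH:3]=[N:5]/C>>C[C:4](c1ncco1)=[O:8].C[CH2:3][NH:5]C`. We begin on the left at C4, which carries a methyl group, a hydrogen, H4, a hydroxyl oxygen, O8, and an oxazole ring. That ring is joined to C4 through its carbon between ring oxygen and ring nitrogen. O8 bears H8. In the partner, C3 carries a methyl group and one hydrogen and is double-bonded to N5, and N5 carries a methyl group and no hydrogen.

As drawn, from left to right, this step is an uncatalysed transfer of two hydrogens from an alcohol to an imine.

Now we read the changes off the drawing. H4-C4 and O8-H8 break, while H4-C3 and H8-N5 form. C4-O8 rises to a double bond, and C3-N5 drops to a single bond. On the right, C4 stands in `C[C:4](=[O:8])c1ncco1` with its methyl group, its ring and O8, and C3 and N5 stand in `C[CH2:3][NH:5]C`, with C3 now holding two hydrogens and N5 holding the former H8.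

How high is the saddle point between these two ends? A barrier is a difference between two energies, so which number do we write beside the arrow, from which zero, and how far does it move when we change the way we evaluate the energy?

We fix our convention: unless something else is named, an energy here is an electronic energy at ωB97M-V/def2-TZVP on geometries from B3LYP-D3(BJ)/def2-SVP in the gas phase, and a barrier is counted from the separated molecules. For this saddle point the calculation finds a 29.2 kcal/mol barrier in electronic energy above the separated molecules at ωB97M-V/def2-TZVP//B3LYP-D3(BJ)/def2-SVP in the gas phase.

Let us turn to the zero. The two partners also meet in a complex at the reactant end of the path, and that minimum is a starting point of its own. Counted from there, the same saddle point carries a 39.7 kcal/mol barrier in electronic energy above the complex of the two partners at ωB97M-V/def2-TZVP//B3LYP-D3(BJ)/def2-SVP in the gas phase. How far apart do the two zeros lie on the level of the geometries themselves? Counted from the complex of the two partners the barrier in electronic energy at B3LYP-D3(BJ)/def2-SVP in the gas phase is 15.8 kcal/mol higher than counted from the separated molecules. Keep basis-set superposition in mind: with a double-zeta basis, partners that sit close use each other's basis functions, so the complex and the saddle point both come out a few kcal/mol too low relative to the separated molecules.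

Next we hold the geometries still and change only the energy evaluation. On the geometries optimised at B3LYP-D3(BJ)/def2-SVP, the saddle point's and those of the minima on both sides, the barrier in electronic energy above the separated molecules in the gas phase comes to 18.4 kcal/mol at B3LYP-D3(BJ)/def2-SVP, 25.9 kcal/mol at M06-2X/6-31G(d), 26.1 kcal/mol at ωB97X-D/6-311+G(d,p) and 29.2 kcal/mol at ωB97M-V/def2-TZVP. We can also write two of these entries as shifts against the geometry's own level. Going from B3LYP-D3(BJ)/def2-SVP to M06-2X/6-31G(d)//B3LYP-D3(BJ)/def2-SVP, in electronic energy in the gas phase, raises the barrier, counted from the separated molecules, by 7.5 kcal/mol. Likewise, going from B3LYP-D3(BJ)/def2-SVP to ωB97X-D/6-311+G(d,p)//B3LYP-D3(BJ)/def2-SVP, in electronic energy in the gas phase, raises the barrier, counted from the separated molecules, by 7.7 kcal/mol.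

Where does the step lead? The step shows a reaction energy in electronic energy between the minima at the two ends of the path at B3LYP-D3(BJ)/def2-SVP in the gas phase that comes to 0.9 kcal/mol. The path has a reaction energy in electronic energy between the minima at the two ends of the path at ωB97M-V/def2-TZVP//B3LYP-D3(BJ)/def2-SVP in the gas phase that comes to 1.2 kcal/mol.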